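On the left side of `C[N+:4](C)([O-:8])[C:9]1(CC#N)CC[CH2:1]1>>C[N:4](C)[OH:8].N#CC[C:9]1=[CH:1]CC1`, ring carbon C9 of a four-membered ring carries two substituents: a methylene group ending in a cyano group, and the nitrogen N4. That nitrogen bears two methyl groups and the oxygen O8, with a formal positive charge on N4 and a formal negative charge on O8. The neighbouring ring carbon C1 carries the hydrogen H1. On the right side, O8 holds the former H1 and stays on N4, and the ring is still there. The cyano arm is untouched. Reading across, H1-O8 forms, H1-C1 breaks and C9-N4 breaks, while C1-C9 rises to a double bond.

As drawn, from left to right, this step is a Cope elimination.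

The saddle point and the minima on both sides were optimised at B3LYP-D3(BJ)/def2-SVP, and every other level here is a single point on those structures. How high is the barrier of this step? How far does that number differ from level to level? And what separates the two sides in energy? Here the level is B3LYP-D3(BJ)/def2-SVP in the gas phase, energies are told in electronic energy and a barrier is measured from the reactant at its lowest located minimum, save where something else is named.

Taking the other levels in turn, with B3LYP-D3(BJ)/def2-SVP as the reference, B3LYP/6-31G(d)//B3LYP-D3(BJ)/def2-SVP gives a barrier, counted from the reactant at its lowest located minimum, that is 2.3 kcal/mol higher, in electronic energy in the gas phase. Next, with B3LYP-D3(BJ)/def2-SVP as the reference, B3LYP-D3(BJ)/6-31G(d)//B3LYP-D3(BJ)/def2-SVP gives a barrier, counted from the reactant at its lowest located minimum, that is 3.6 kcal/mol higher, in electronic energy in the gas phase. Then, with B3LYP-D3(BJ)/def2-SVP as the reference, B3LYP-D3(BJ)/def2-TZVP//B3LYP-D3(BJ)/def2-SVP gives a barrier, counted from the reactant at its lowest located minimum, that is 2.5 kcal/mol higher, in electronic energy in the gas phase. Two levels remain, both built on a second density functional. For the first of them, with B3LYP-D3(BJ)/def2-SVP as the reference, PBE0-D3(BJ)/def2-SVP//B3LYP-D3(BJ)/def2-SVP gives a barrier, counted from the reactant at its lowest located minimum, that is 1.4 kcal/mol higher, in electronic energy in the gas phase. For the second, with B3LYP-D3(BJ)/def2-SVP as the reference, PBE0-D3(BJ)/def2-TZVP//B3LYP-D3(BJ)/def2-SVP gives a barrier, counted from the reactant at its lowest located minimum, that is 4.2 kcal/mol higher, in electronic energy in the gas phase.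

As for the height of the barrier itself, keeping the structures of the saddle point and of the minima on both sides as B3LYP-D3(BJ)/def2-SVP gave them, the barrier in electronic energy above the reactant at its lowest located minimum in the gas phase is 21.0 kcal/mol at B3LYP-D3(BJ)/def2-SVP, 23.3 kcal/mol at B3LYP/6-31G(d), 24.6 kcal/mol at B3LYP-D3(BJ)/6-31G(d), 23.5 kcal/mol at B3LYP-D3(BJ)/def2-TZVP, 22.4 kcal/mol at PBE0-D3(BJ)/def2-SVP and 25.2 kcal/mol at PBE0-D3(BJ)/def2-TZVP.

The last question concerns the two sides of the step, taken as separate molecules. The calculation starts from a reaction energy that comes to 11.5 kcal/mol in electronic energy between the separate, relaxed molecules of the two sides at B3LYP-D3(BJ)/def2-SVP in the gas phase. Beside it stands a reaction energy that comes to 3.6 kcal/mol in electronic energy between the separate, relaxed molecules of the two sides at B3LYP/6-31G(d)//B3LYP-D3(BJ)/def2-SVP in the gas phase. Next comes a reaction energy that comes to 14.5 kcal/mol in electronic energy between the separate, relaxed molecules of the two sides at B3LYP-D3(BJ)/6-31G(d)//B3LYP-D3(BJ)/def2-SVP in the gas phase. After that stands a reaction energy that comes to 7.9 kcal/mol in electronic energy between the separate, relaxed molecules of the two sides at B3LYP-D3(BJ)/def2-TZVP//B3LYP-D3(BJ)/def2-SVP in the gas phase. The second density functional gives a reaction energy that comes to 14.5 kcal/mol in electronic energy between the separate, relaxed molecules of the two sides at PBE0-D3(BJ)/def2-SVP//B3LYP-D3(BJ)/def2-SVP in the gas phase. The final entry is a reaction energy that comes to 11.8 kcal/mol in electronic energy between the separate, relaxed molecules of the two sides at PBE0-D3(BJ)/def2-TZVP//B3LYP-D3(BJ)/def2-SVP in the gas phase.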